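What could the forecaster see, and what was hidden? Visible were the drawn structures, the list of bonds that change, and the method; hidden was every number. The reactants are `C[CH:4]1NC(N)[C:2]1=O`, a ring of four atoms that holds a carbonyl carbon C2 and a methyl-bearing carbon C4, and water, `[OH2:5]`. The product is the open chain `C[CH2:4]NC(N)[C:2](=O)[OH:5]`. Between the two drawings C2-O5 forms and C4-H5 forms, while O5-H5 breaks and C4-C2 breaks. The four reacting atoms make a ring of four at the saddle point.

What has to be known to guess a barrier from that alone? The forecaster reasoned that handing a hydrogen to carbon inside so small a cycle should be costly. It reasoned that the oxygen-hydrogen bond of water should resist breaking and that carbon should accept the hydrogen poorly. The forecaster thought that opening the small ring would give some relief against this cost. On balance the forecaster expected a high barrier.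

And where would the saddle point stand? The forecaster argued that a product much below the reactant should keep the transition state from being late. It reasoned that the hydrogen transfer to carbon would nevertheless demand considerable progress. The forecaster concluded that the transition state should be central, with C4-C2 expected to be clearly stretched and O5-H5 expected to be lengthened.

What does the geometry look like? The calculation gives 1.55 Å for C4-H5 and 1.70 Å for C2-O5 and 1.15 Å for O5-H5 and 2.10 Å for C4-C2 at the transition state.

How far has each bond changed? That needs a definition: the bond orders are of Wiberg's kind, in the IAO basis and the charges are IAO charges, at B3LYP-D3(BJ)/def2-SVP on the data set's geometries. With it, the calculation finds that C4-C2 has made 65% of its change in bond order at the transition state, and O5-H5 has made 46% of its change in bond order. For the two forming bonds it finds that C2-O5 has made 49% of its change in bond order, and C4-H5 has made 31% of its change in bond order. Over all four, on average the four forming and breaking bonds stand at 48% of their change in bond order. On the ring bond against the new bond at the same carbon: at the transition state, C4-C2 is further along than C4-H5. How is the charge spread over the four atoms? The calculation puts -0.24 e on C4 at the transition state and 0.45 e on C2.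

Now the energies, which need a convention: what follows is electronic energy at B3LYP-D3/TZVP in the gas phase wherever nothing else is named, with each barrier counted from the separate reactants, each as the data set optimised it on its own. The energies are the RGD1 data set's own, at B3LYP-D3/TZVP; the set assigned the saddle point to this reaction with a trained classifier and reports no path followed from it at a DFT level; bond orders and charges are ours, at B3LYP-D3(BJ)/def2-SVP on the data set's geometries. For the forward step the calculation gives a barrier of 50.1 kcal/mol in electronic energy at B3LYP-D3/TZVP in the gas phase (above the separate reactants, each as the data set optimised it on its own). What separates the two sides? The calculation gives a reaction energy of -33.9 kcal/mol in electronic energy at B3LYP-D3/TZVP in the gas phase (between the molecules of the two sides, each as the data set optimised it on its own). For the way back it gives an 84.0 kcal/mol reverse barrier in electronic energy at B3LYP-D3/TZVP in the gas phase (above the product as the data set optimised it on its own).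

Then the guesses, one at a time. On the height: the blind forecast of 56.0 kcal/mol for the barrier in electronic energy at B3LYP-D3/TZVP in the gas phase (above the separate reactants, each as the data set optimised it on its own) came out 5.9 kcal/mol too high. On the place of the saddle point: the blind forecast that the transition state would be central holds: the transition state is central. On the bond of water that breaks: the blind forecast of 1.20 Å for O5-H5 at the transition state came out 0.05 Å too long, which counts as a hit. On the ring bond: the forecast of 2.10 Å for C4-C2 came out exactly right, which counts as a hit.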